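The groups on the reacting atoms can be read from the reaction as drawn: `CC[N+:3]([B-:9](F)(F)[CH2:8][CH:5]=[CH2:1])=[C:7](C)C>>CC[N:3]([B:9](F)F)[C:7](C)(C)[CH2:1][CH:5]=[CH2:8]`. As drawn, from left to right, this step is a transfer of the allyl group from boron to the imine carbon within the adduct of an allylborane with an imine, over a ring of six, giving an aminoborane. In the reactant, N3 bears an ethyl group and the formal positive charge, and it is double-bonded to C7, which bears two methyl groups. B9 is bonded to N3, bears two fluorine atoms and the formal negative charge, and holds the allyl group through the methylene carbon C8. C5 carries one hydrogen and links C8 to the terminal methylene carbon C1, to which it is double-bonded. C1-C7 forms between the terminal methylene carbon and the imine carbon, and C8-B9 breaks. C5-C8 rises to a double bond, C1-C5 drops to a single bond, and N3-C7 drops to a single bond. The product has no formal charges: C7 bears N3, C1 and the two methyl groups, C1 is a methylene carbon between C7 and C5, and C8 is the terminal methylene carbon. B9 is left with three neighbours, N3 and the two fluorine atoms. Every barrier here is an electronic energy at B3LYP-D3(BJ)/def2-SVP; nothing was optimised in a solvent model: the gas-phase geometries are kept, and the energy in such a model is computed on them as they are; each barrier stands above the reactant at its lowest located minimum. For this step the calculation gives a barrier of 13.0 kcal/mol in the gas phase and of 16.2 kcal/mol in a conductor-like polarizable continuum model of acetonitrile, and the shift is +3.2 kcal/mol. Among the steps counted for the class, 81 in all, the median shift of the barrier is +2.1 kcal/mol; eight of ten lie between +0.9 kcal/mol and +3.2 kcal/mol; this step is one of the counted; it lies at the upper edge of that span. Where a further step of this class comes in, its barrier in the gas phase plus 2.1 kcal/mol stands for the one in the conductor-like model of acetonitrile; the margin that goes with the estimate is 1.2 kcal/mol, the farthest that the span runs from its median; the margin takes up the spread of the shift: how near a continuum model comes to a real solvent is another matter; with 1.2 kcal/mol of margin on 2.1 kcal/mol, eight cases of ten share the sign of the shift, while its size runs from +0.9 kcal/mol to +3.2 kcal/mol. Worked through for this step, 13.0 kcal/mol plus 2.1 kcal/mol equals 15.1 kcal/mol; the barrier computed in the conductor-like model of acetonitrile is 16.2 kcal/mol; the gap, 1.1 kcal/mol, lies inside the margin; with nothing added the gap would be 3.2 kcal/mol.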